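The bonds to be made and broken can all be read off the drawing, atom label by atom label: `C[Si](C)(C)[C:9]1=[CH:8][CH2:4][S:6](=O)(=O)[C@@H:5]1C>>C[Si](C)(C)/[C:9](=[CH:5]/C)[CH:8]=[CH2:4].O=[S:6]=O`. The step drawn here, read from left to right, is a cheletropic loss of sulfur dioxide from a 3-sulfolene to a diene.

The reactant, `C[Si](C)(C)[C:9]1=[CH:8][CH2:4][S:6](=O)(=O)[C@@H:5]1C`, is a five-membered ring of four carbons and one sulfur: S6, C4, C8, C9 and C5. S6 carries two oxygens, each drawn with a double bond, and it is bonded to two ring carbons, C4 and C5. C4 is a methylene group with two hydrogens, lying between S6 and C8. C8 carries one hydrogen and is joined to C9 by the one carbon-carbon double bond of the ring. C9 has no hydrogen: its substituent is the trimethylsilyl group, bonded through silicon. C5 closes the ring between C9 and S6; it carries one hydrogen and one methyl group, and it is the one stereocentre as drawn. So the silyl group and the methyl group stand on neighbouring ring carbons, C9 and C5.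

Two bonds break, both at the same sulfur: C5-S6 breaks and C4-S6 breaks. S6 keeps its two oxygens and ends as sulfur dioxide, `O=S=O`, bonded to no carbon. Three carbon-carbon bonds along the chain of C5, C9, C8 and C4 change: C5-C9 rises to a double bond, C8-C4 rises to a double bond, and C9-C8 drops to a single bond. No bond to hydrogen, to silicon or to the methyl carbon is on the list of changes.

What is new in the diene `[CH2:4]=[CH:8]/[C:9](=[CH:5]\C)[Si](C)(C)C` is an open chain with two carbon-carbon double bonds: C4 is now a methylene end, C9 bears the silyl group between its two carbon neighbours, and C5 bears its hydrogen and methyl group on a double bond with a geometry fixed as drawn.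

In this class one molecule passes through the saddle point; level, geometries and harmonic frequencies: B3LYP-D3(BJ)/def2-SVP; an ideal gas, 298.15 K, 1 atm; barriers count from the reactant at its lowest located minimum. The Gibbs free energy of activation is the electronic barrier plus the changes in zero-point energy and thermal enthalpy, plus the entropy term, which is minus the temperature times the change in entropy. A correction of -2.1 kcal/mol leads from 22.4 kcal/mol in electronic energy to 20.3 kcal/mol in free energy. By itself the entropy term is -0.5 kcal/mol: on one molecule's way to the saddle point, translation and nearly all rotation stay as they were. Four in five of 488 counted reactions of the class show a correction from -3.3 kcal/mol to -1.8 kcal/mol, median -2.6 kcal/mol; here it lies inside that range. What to try on a further reaction of the class: take off 2.6 kcal/mol, allow a margin of 0.8 kcal/mol; at least four cases in five stayed inside that. For this reaction the median correction gives 19.8 kcal/mol, the computed barrier 20.3 kcal/mol: a gap of 0.5 kcal/mol, inside the margin.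

How often such an estimate holds was counted on some computed cases of the class; for further cases it may hold less often.

With the geometries unchanged, a better level, ωB97M-V/def2-TZVP, gives this step an electronic barrier of 37.9 kcal/mol.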